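The first thought on seeing `Fc1ccc([C:9]#[N+:6][CH2-:7])cc1.C=[C:8]=[CH2:5]>>C=[C:8]1[CH2:7][N:6]=[C:9](c2ccc(F)cc2)[CH2:5]1` is of a ring: two open molecules end as one ring of five atoms, with a methylene group left standing outside it.

As drawn, from left to right, this step is a 1,3-dipolar cycloaddition of a nitrile ylide to an alkene.

Partner A is `[CH2-:7][N+:6]#[C:9]c1ccc(F)cc1`, which bears N6, C7 and C9, and partner B is `C=[C:8]=[CH2:5]`, which bears C5 and C8.

What has to change can be read off the drawing. In partner A the nitrile carbon C9 carries the fluorinated aryl ring and is triply bonded to the cationic nitrogen N6, and N6 carries the carbanionic methylene carbon C7. In partner B the central carbon C8 has two double bonds, and C5 is one of the two terminal methylene carbons. The two new bonds are C9-C5 and C7-C8. N6-C9 drops from a triple to a double bond, C5-C8 drops to a single bond, and the other double bond of C8 stays as the methylene group outside the ring.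

How would somebody with only these structures picture the step? The forecaster reasoned that the ylide was a strongly nucleophilic dipole with its high-lying filled orbital concentrated on C7, but the premise about C7 is probably mistaken, as in such a nitrile ylide that orbital is usually largest on the nitrile carbon, C9. From that premise the forecaster argued that C7 would donate into the empty orbital of partner B, with the largest coefficient expected on C8. The forecaster concluded that C7-C8 should be the shorter forming bond at the transition state, and that C9-C5 should stay longer. The forecaster inferred the height of the barrier from the nucleophilic dipole and a small frontier gap. The transition state was expected to be early, with both forming bonds still long.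

How high is the climb? Energies are given in electronic energy at ωB97M-V/def2-TZVP//B3LYP-D3(BJ)/def2-SVP in the gas phase and a barrier is counted from the separated molecules, unless something else is named. The calculation gives a barrier of 9.5 kcal/mol at ωB97M-V/def2-TZVP//B3LYP-D3(BJ)/def2-SVP in the gas phase, in electronic energy, above the separated molecules. The blind forecast of 9.0 kcal/mol for the barrier in electronic energy above the separated molecules at ωB97M-V/def2-TZVP//B3LYP-D3(BJ)/def2-SVP in the gas phase proved 0.5 kcal/mol too low, which counts as a hit.

And the step as a whole, from its start to the finished ring? Its balance comes to a -88.0 kcal/mol reaction energy at ωB97M-V/def2-TZVP//B3LYP-D3(BJ)/def2-SVP in the gas phase, in electronic energy, between the separate, relaxed molecules of the two sides.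

Which pairing of frontier orbitals offers the narrower gap? Partner A has the HOMO of partner A at -5.5 eV at B3LYP-D3(BJ)/def2-SVP and the LUMO of partner A at -1.6 eV at B3LYP-D3(BJ)/def2-SVP. Partner B has the HOMO of partner B at -7.4 eV at B3LYP-D3(BJ)/def2-SVP and the LUMO of partner B at 0.2 eV at B3LYP-D3(BJ)/def2-SVP. The gap from the HOMO of partner A to the LUMO of partner B at B3LYP-D3(BJ)/def2-SVP, 5.8 eV, and the gap from the HOMO of partner B to the LUMO of partner A at B3LYP-D3(BJ)/def2-SVP, 5.8 eV, are about the same.

How much charge crosses between the partners? The bond orders are of Wiberg's kind, in the IAO basis and the charges are IAO charges, at B3LYP-D3(BJ)/def2-SVP. Partner A has given up 0.11 e of charge at the transition state, and partner B has taken up 0.11 e of charge at the transition state.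

Where does that show, atom by atom? The nitrile end of partner A has -0.09 e on C9 at the reactant end of the path and 0.02 e on C9 at the transition state. Its methylene end has -0.28 e on C7 at the reactant end of the path and -0.24 e on C7 at the transition state. The terminal carbon of partner B has -0.34 e on C5 at the reactant end of the path and -0.33 e on C5 at the transition state. Its central carbon has 0.04 e on C8 at the reactant end of the path and -0.01 e on C8 at the transition state.

How far apart are the reacting carbons at the saddle point? The optimised structure has a C9-C5 distance of 2.52 Å. The forecast of 2.55 Å for C9-C5 proved 0.03 Å too long, which counts as a hit. The other pair of carbons stands at a C7-C8 distance of 2.44 Å. The forecast of 2.15 Å for C7-C8 proved 0.29 Å too short. C7-C8 at the transition state, 2.44 Å, is shorter than C9-C5, 2.52 Å. In the product ring the two new bonds come to a C9-C5 distance of 1.52 Å at the product end of the path and a C7-C8 distance of 1.52 Å.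

How much bonding is there at that point? The calculation has C9-C5 with a bond order of 0.22 at the transition state and C7-C8 with a bond order of 0.22. The bonds already present in the partners stand at C5-C8 with a bond order of 1.72 and C7-N6 with a bond order of 1.46. C9-C5 has covered 21% of the way to its product bond order, and C7-C8 has covered 22% of the way to its product bond order. C7-C8 and C9-C5 are about equally far along at the transition state, and the two forming bonds have made 22% of their change in bond order on average at the transition state.

How does the path run, and where on it does the saddle point stand? The path runs in one stage. The blind forecast that the transition state would be early holds: the saddle point is early.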